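What the forecaster could see was the pair of drawn structures, the list of bonds that change, and the method and medium to be used; no energy, no length and no bond order lay before it. The reactant is `[H]/N=C(/N)C1(C)CC1=C`, or with labels on the reacting atoms `[H]/N=[C:1](/[NH2:3])[C:2]1(C)C[C:9]1=C`. It is a three-membered carbon ring with an exocyclic methylene group on C9. The neighbouring ring carbon C2 bears a methyl group and the carbon C1, and C1 in turn holds an imine nitrogen and the amino nitrogen N3. The product, `[H]/N=[C:1]1/[NH2+:3][C:9](=C)C[C-:2]1C`, is a five-membered ring. In it N3 is drawn with a positive formal charge and C2 with a negative one, while the exocyclic methylene group on C9 remains. Two bonds are redrawn between the structures: C9-N3 forms and C2-C9 breaks. The reacting atoms C1, C2, C9 and N3 make up a ring of four atoms at the transition state.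

From these drawings the forecaster reasoned toward a barrier by weighing help against cost. It reasoned that opening the small ring and the lone pair on N3 should help the step. It thought that the negative charge growing on C2 could be taken up in part by the neighbouring imine unit at C1. The methyl group on C2 was expected to work slightly against that charge. The heavier item in the forecaster's view was the charge separation of the product, which it expected to be costly with no solvent around. It also expected C9 to need a considerable reorganization of its geometry. On balance the forecaster concluded that the barrier should be large.

The look of the transition state was then derived from the product. The forecaster reasoned that a charge-separated product of high energy should have a transition state like itself, and it concluded that the transition state would be late. It pictured C2-C9 as well stretched, and it expected C9-N3 to be largely formed already.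

Turning to the calculation, geometry comes before energy. At its two ends the path shows C2-C9 measuring 1.48 Å at the reactant end of the path and C9-N3 measuring 1.47 Å at the product end of the path, the ordinary values between which the saddle point has to be placed. For the new bond the calculation gives C9-N3 measuring 1.88 Å at the transition state; the forecast of 2.00 Å for C9-N3 was 0.12 Å too long, which counts as a hit. For the ring bond it gives C2-C9 measuring 1.91 Å; the forecast of 2.20 Å for C2-C9 was 0.29 Å too long.

Lengths alone leave open how far each bond has changed, and for that question a convention is needed: by bond order is meant the Wiberg bond order in the IAO basis, by charge the IAO charge, at B3LYP-D3(BJ)/def2-SVP. The calculation gives a bond order of 0.47 for C9-N3 at the transition state and a bond order of 0.48 for C2-C9. Set against their values at the ends of the path, C9-N3 stands at 49% of its change in bond order, and C2-C9 stands at 51% of its change in bond order. The calculation further gives a synchronicity of 0.99 at the transition state, and the path runs in one stage. The two bonds of the four-atom ring that are drawn unchanged also respond: the saddle point shows a bond order of 1.18 for C2-C1 at the transition state and a bond order of 0.92 for C1-N3. On the position of the transition state along the path: the blind forecast that the transition state would be late does not hold: the transition state is central.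

The energies remain, and they too need their convention: barriers are counted from the minimum at the reactant end of the path; unless something else is named they are given in electronic energy, in the gas phase, at ωB97M-V/def2-TZVP//B3LYP-D3(BJ)/def2-SVP. For the step as a whole the calculation gives a reaction energy in electronic energy between the minima at the two ends of the path at ωB97M-V/def2-TZVP//B3LYP-D3(BJ)/def2-SVP in the gas phase that comes to 23.3 kcal/mol. The climb to the saddle point comes out as a barrier of 63.3 kcal/mol in electronic energy above the minimum at the reactant end of the path at ωB97M-V/def2-TZVP//B3LYP-D3(BJ)/def2-SVP in the gas phase. On that height: the blind forecast of 40.0 kcal/mol for the barrier in electronic energy above the minimum at the reactant end of the path at ωB97M-V/def2-TZVP//B3LYP-D3(BJ)/def2-SVP in the gas phase was 23.3 kcal/mol too low.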